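Which bonds change in this step, and what sits at each reacting atom? Start from the drawing, where the groups can be read off: `[CH:3]#[N+:9][CH2-:2].Brc1ccc(C[C:4]#[CH:7])cc1>>Brc1ccc(C[C:4]2=[CH:7][CH2:2][N:9]=[CH:3]2)cc1`. As drawn, from left to right, this step is a 1,3-dipolar cycloaddition of a nitrile ylide to an alkyne.

On the left stand two molecules. The nitrile ylide is a chain of three atoms with a formal positive charge on N9: C3 carries one hydrogen and a triple bond to N9, and C2 is a methylene end with a formal negative charge. The alkyne is terminal: C7 carries one hydrogen, and C4 carries a methylene link to a benzene ring, with bromine para to that link. On the right stands one neutral molecule, and it holds a five-membered ring of four carbons and one nitrogen. C3-C4 is a new bond, joining the hydrogen-bearing end of the chain to the substituted alkyne carbon. C2-C7 is the other new bond, joining the methylene end to the terminal alkyne carbon. C4-C7, triple on the left, is double on the right. The carbon-nitrogen triple bond of the ylide is a double bond in the ring. C2 stands in the ring between N9 and C7. No bond breaks in the drawing.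

The geometries come from B3LYP-D3(BJ)/def2-SVP and stay the same at both levels; each reaction energy is taken between the separate, relaxed molecules of the two sides; all energies are electronic energies in the gas phase. The reaction energy of this step is -91.1 kcal/mol at M06-2X/def2-TZVP, -95.7 kcal/mol at ωB97M-V/def2-TZVP; that is a shift of -4.6 kcal/mol. Over 296 counted steps of this class, the shift has its median at -4.8 kcal/mol; -5.7 kcal/mol to -4.2 kcal/mol holds eight of ten; this step is among those counted and lies inside that span. For a further step of this class, the estimate of the reaction energy at ωB97M-V/def2-TZVP is the value at M06-2X/def2-TZVP less 4.8 kcal/mol, give or take 0.9 kcal/mol, as far as that span reaches from the median; that margin is on the change of level alone. For this step the rule yields -91.1 kcal/mol less 4.8 kcal/mol, that is -95.9 kcal/mol, where ωB97M-V/def2-TZVP gives -95.7 kcal/mol; 0.2 kcal/mol apart, inside the margin.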